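I start with what is drawn. The reactant is `[H]/N=C1/CCC(C)=C1C`, with labels `[H]/N=[C:5]1\[C:9](C)=[C:2](C)C[CH2:7]1`. It has a five-membered carbon ring. C5 is a ring carbon and carries the exocyclic imine nitrogen. Next to C5 on one side stands C9, which bears a methyl group. C9 is doubly bonded to C2, which bears a methyl group too. On the other side of C5 stands the methylene carbon C7. One further methylene links C7 back to C2.

Now the product, `C[C:9](=[C:5]=N)[C:2]1(C)C[CH2:7]1`. C7 is attached to C2 there, and the unlabelled methylene is still between them, so a three-membered ring has closed. C2 now has four carbon neighbours. C5 has let go of C7 and sits in a cumulated chain between C9 and nitrogen.

I list the changes. C7-C2 forms. C7-C5 breaks. C5-C9 rises to a double bond. C9-C2 drops to a single bond. The four reacting atoms C7, C5, C9 and C2 make a ring of four at the transition state.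

What would one expect from the structures alone? The forecaster pictured C7 shifting across the three-atom unit from C5 to C2. It reasoned that such a shift would stretch the old bond before the new one closes. The forecaster thought that the fragment left behind could spread the open shell over nitrogen, C5, C9 and C2. The forecaster assumed that the two methyl groups would help at that end. It therefore expected C7-C5 to change before C7-C2, and it expected a path in two stages through one transition state. The forecaster judged the step to be costly in energy, since a three-membered ring and a cumulated chain would replace a conjugated five-membered ring. From that it expected a late transition state, and it expected a high barrier.

Now I walk the path. I fix my conventions before any number: unless something else is named, an energy here is an electronic energy at B3LYP-D3(BJ)/def2-SVP in the gas phase, and a barrier is counted from the minimum at the reactant end of the path. Also, the bond orders are of Wiberg's kind, in the IAO basis and the charges are IAO charges.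

I look at C7 and its two partners near the start of the stretch. In the calculation, at 23% of the stretch of the path in which the bonds change the electronic energy at B3LYP-D3(BJ)/def2-SVP in the gas phase is 67.6 kcal/mol above the minimum at the reactant end of the path, with C7-C2 at 2.20 Å (bond order 0.07), C7-C5 at 2.00 Å (0.77).

Where is the top? The transition state comes at 55% of the stretch of the path in which the bonds change. The climb to it comes out as a barrier of 92.4 kcal/mol in electronic energy above the minimum at the reactant end of the path at B3LYP-D3(BJ)/def2-SVP in the gas phase. A second level on the same geometry puts it at a barrier of 96.3 kcal/mol in electronic energy above the minimum at the reactant end of the path at ωB97M-V/def2-TZVP//B3LYP-D3(BJ)/def2-SVP in the gas phase. On the height, the blind forecast of 60.0 kcal/mol for the barrier in electronic energy above the minimum at the reactant end of the path at B3LYP-D3(BJ)/def2-SVP in the gas phase was 32.4 kcal/mol too low.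

As for the place of the saddle point, the blind forecast that the transition state would be late does not hold: judged by how far the bond changes have come, the transition state is central.

Next I pass the top and look at the same two distances around C7 on the product side. The computed path shows that at 73% of the stretch of the path in which the bonds change the electronic energy at B3LYP-D3(BJ)/def2-SVP in the gas phase is 85.1 kcal/mol above the minimum at the reactant end of the path, with C7-C2 at 1.94 Å (bond order 0.73), C7-C5 at 2.43 Å (0.12).

How do the two bonds share the stretch? C7-C5 reaches half of its change at 44% of the stretch of the path in which the bonds change. C7-C2 reaches half of its change at 55% of that stretch. Concerning the sequence, the blind forecast that C7-C5 would change before C7-C2 along the path has the numbers leaning its way: they put C7-C5 ahead, though not by enough on every measure for a firm call.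

One question remains, the profile of the path. The forecast that the path would run in two stages does not hold: the path has a single stage.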